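`COC(=O)[N-:7][N+:4](C)=[CH2:8].c1cc([C:5]#[CH:3])ccn1`

Two bonds to make, C8-C5 and N7-C3, and none to break outright, in this step: `COC(=O)[N-:7][N+:4](C)=[CH2:8].c1cc([C:5]#[CH:3])ccn1>>COC(=O)[N:7]1[N:4](C)[CH2:8][C:5](c2ccncc2)=[CH:3]1`. The step drawn here, read from left to right, is a 1,3-dipolar cycloaddition of an azomethine imine to an alkyne.

The left side holds two molecules. One of them, `COC(=O)[N-:7][N+:4](C)=[CH2:8]`, is a chain of three atoms, C8, N4 and N7, with formal charges on two of them: plus on N4, minus on N7. C8 is a methylene end, double-bonded to N4, and N4 carries a methyl group. N7, at the other end of the chain, carries a methoxycarbonyl group. The other molecule, `c1cc([C:5]#[CH:3])ccn1`, is a pyridine with an alkyne on the ring position opposite the ring nitrogen. C5 is the alkyne carbon attached to the pyridine ring, and C3 is the terminal alkyne carbon, with one hydrogen.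

The right side holds one molecule, `COC(=O)[N:7]1[CH:3]=[C:5](c2ccncc2)[CH2:8][N:4]1C`, built on a five-membered ring with two neighbouring nitrogens. C8-C5 forms, a new bond from the methylene carbon to the alkyne carbon that bears the pyridine ring. N7-C3 closes the ring, joining the nitrogen with the methoxycarbonyl group to the alkyne carbon that bears the hydrogen. C8-N4 drops to a single bond. C5-C3, a triple bond on the left, is a double bond on the right. The formal charges on N4 and N7 are absent from the drawn product, where both nitrogens are neutral.

The two reaction energies told here are taken between the separate, relaxed molecules of the two sides, as the product side's energy less the reactant side's; throughout this class two molecules become one; a single level serves throughout, B3LYP-D3(BJ)/def2-SVP in the gas phase, for geometries and harmonic frequencies too; each species counts as an ideal gas at 1 atm, 298.15 K. The correction of this step is +17.1 kcal/mol: its reaction energy is -67.0 kcal/mol in electronic energy and -49.9 kcal/mol in free energy. By itself the entropy term is +13.6 kcal/mol: of two molecules' translation and rotation only one molecule's is left in the product; the rest of the correction, +3.5 kcal/mol, is zero-point energy and thermal enthalpy. Leaving the class aside and counting all 22,021 computed steps in which two molecules become one, none larger than 28 non-hydrogen atoms, the middle one of the corrections is +18.1 kcal/mol; four in five stay between +16.1 kcal/mol and +19.7 kcal/mol; where no class is known, add 18.1 kcal/mol to the electronic reaction energy and keep a margin of 2.0 kcal/mol. The margin is too narrow for some kinds of joining, though, whose correction is only about 15 kcal/mol. In this class by itself 137 steps are counted: a median correction of +18.1 kcal/mol, with four in five from +16.6 kcal/mol to +19.4 kcal/mol; this step lies inside that range. The class's rule gives a further step's reaction energy in free energy as its electronic reaction energy plus 18.1 kcal/mol, give or take 1.5 kcal/mol (how far that range reaches from its median); such a margin covers the correction alone and says nothing of how accurate either reaction energy is. For this step the count of molecules alone leads to -48.9 kcal/mol, the calculation to -49.9 kcal/mol: a gap of 1.0 kcal/mol, inside the count's margin of 2.0 kcal/mol. By the class's median, -67.0 kcal/mol plus 18.1 kcal/mol, the estimate for this step is -48.9 kcal/mol: a gap of 1.0 kcal/mol to the computed -49.9 kcal/mol, inside the class's margin of 1.5 kcal/mol; on this step neither rule is the closer.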